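`O=[N+]([O-])c1cccc(-[n:8]2[n:9][n:6][c:3](-c3ccccc3)[n:1]2)c1`

Notes to self on this tetrazole. N8 carries a phenyl ring with a nitro group in the meta position, C3 carries a plain phenyl group, and the five-membered ring holds four nitrogens and that one carbon. N1 sits between N8 and C3; N9 and N6 complete the other side of the ring. The step as drawn: `O=[N+]([O-])c1cccc(-[n:8]2[n:9][n:6][c:3](-c3ccccc3)[n:1]2)c1>>O=[N+]([O-])c1cccc([N-:8][N+:1]#[C:3]c2ccccc2)c1.[N:9]#[N:6]`.

The step drawn here, read from left to right, is a loss of dinitrogen from a 2,5-disubstituted tetrazole to a nitrile imine.

Reading the drawing, C3-N6 and N8-N9 break, and N9 and N6 leave as dinitrogen. The remaining fragment has a triple bond drawn at C3-N1, a positive charge on N1 and a negative charge on N8.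

The forecaster reasoned that the barrier would come from losing the cyclic delocalization of the ring, set against the very strong triple bond forming in dinitrogen. It expected a late transition state that would feel much of the new bond and still pay for disrupting the ring. The forecaster thought the phenyl on C3 would conjugate with the developing triple bond. The nitrophenyl group on N8 was expected to stabilize the negative charge gathering there. For the reaction energy, the forecaster reasoned that the balance would lie between the lost delocalization and the dinitrogen formed. It expected the electronic energy to come out uphill because nitrile imines are energetic dipoles. The aryl groups should soften that somewhat.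

Time for a first energy. Barriers are counted from the reactant at its lowest located minimum; unless something else is named they are given in electronic energy, in the gas phase, at ωB97M-V/def2-TZVP//B3LYP-D3(BJ)/def2-SVP. The calculation gives a 44.8 kcal/mol barrier in electronic energy above the reactant at its lowest located minimum at ωB97M-V/def2-TZVP//B3LYP-D3(BJ)/def2-SVP in the gas phase. The blind forecast of 40.0 kcal/mol for the barrier in electronic energy above the reactant at its lowest located minimum at ωB97M-V/def2-TZVP//B3LYP-D3(BJ)/def2-SVP in the gas phase was 4.8 kcal/mol too low.

Now through the kinds of energy for this one saddle point. With zero-point energy the climb stands at a 41.2 kcal/mol barrier in electronic energy with zero-point energy above the reactant at its lowest located minimum at ωB97M-V/def2-TZVP//B3LYP-D3(BJ)/def2-SVP in the gas phase. The enthalpy entry on the ladder is a 41.9 kcal/mol barrier in enthalpy above the reactant at its lowest located minimum at ωB97M-V/def2-TZVP//B3LYP-D3(BJ)/def2-SVP in the gas phase.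

The free energy of activation is the difference in Gibbs free energy between the transition state and the reactant, the quantity that enters a rate expression. For this quantity the calculation has a 40.0 kcal/mol barrier in free energy (harmonic, 1 atm) above the reactant at its lowest located minimum at ωB97M-V/def2-TZVP//B3LYP-D3(BJ)/def2-SVP in the gas phase. Treating the low modes after Grimme brings a 40.4 kcal/mol barrier in free energy (low modes after Grimme, 1 atm) above the reactant at its lowest located minimum at ωB97M-V/def2-TZVP//B3LYP-D3(BJ)/def2-SVP in the gas phase. The molar standard state comes with a 40.0 kcal/mol barrier in free energy (harmonic, 1 M) above the reactant at its lowest located minimum at ωB97M-V/def2-TZVP//B3LYP-D3(BJ)/def2-SVP in the gas phase. Its Grimme counterpart is a 40.4 kcal/mol barrier in free energy (low modes after Grimme, 1 M) above the reactant at its lowest located minimum at ωB97M-V/def2-TZVP//B3LYP-D3(BJ)/def2-SVP in the gas phase.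

Then the starting point of the count. The path has a minimum of its own at the reactant end, and that zero carries a 44.8 kcal/mol barrier in electronic energy above the minimum at the reactant end of the path at ωB97M-V/def2-TZVP//B3LYP-D3(BJ)/def2-SVP in the gas phase.

Last, where the step leads. The optimisation level itself has a reaction energy in electronic energy between the minima at the two ends of the path at B3LYP-D3(BJ)/def2-SVP in the gas phase that comes to 14.9 kcal/mol. The path ends also carry a reaction energy in electronic energy between the minima at the two ends of the path at ωB97M-V/def2-TZVP//B3LYP-D3(BJ)/def2-SVP in the gas phase that comes to 17.0 kcal/mol. The separated species come with a reaction energy in electronic energy between the separate, relaxed molecules of the two sides at ωB97M-V/def2-TZVP//B3LYP-D3(BJ)/def2-SVP in the gas phase that comes to 18.9 kcal/mol. The blind forecast of 12.0 kcal/mol for the reaction energy in electronic energy between the separate, relaxed molecules of the two sides at ωB97M-V/def2-TZVP//B3LYP-D3(BJ)/def2-SVP in the gas phase was 6.9 kcal/mol too low.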